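`COC[c:6]1nc[cH:7][n:2][n:3]1.CC(C)(F)[C:8]#[CH:1]`

C6-C1 and C7-C8 have to be made, and C6-N3 and N2-C7 have to be broken, in `COC[c:6]1nc[cH:7][n:2][n:3]1.CC(C)(F)[C:8]#[CH:1]>>COC[c:6]1nc[cH:7][c:8](C(C)(C)F)[cH:1]1.[N:2]#[N:3]`. As drawn, from left to right, this step is a Diels-Alder reaction of a triazine or pyridazine with an alkyne in which dinitrogen leaves in the same kinetic step. From the saddle point the path followed at this level leads down to the aromatic ring and dinitrogen; at the bicyclic adduct's geometry, far below the saddle point, it crosses a nearly flat shelf, falling only a little, without stopping at a minimum: on this path cycloaddition and loss of dinitrogen are one step. The first reactant, `COC[c:6]1nc[cH:7][n:2][n:3]1`, is a six-membered ring of three nitrogen and three carbon atoms. Two ring atoms separate C6 from C7 in either direction: N3 and N2 on one side, and a further ring nitrogen and a ring carbon bearing hydrogen on the other. C6 carries a methoxymethyl group, and C7 carries a hydrogen atom. The second reactant, `[CH:1]#[C:8]C(C)(C)F`, is a terminal alkyne with C1-C8 as its triple bond. C1 carries a hydrogen atom, and C8 carries a tertiary carbon that bears one fluorine atom and two methyl groups. The terminal carbon C1 bonds to C6, the carbon bearing the methoxymethyl group, and the substituted carbon C8 bonds to C7. The new ring of `COC[c:6]1[cH:1][c:8](C(C)(C)F)[cH:7]cn1` is a pyridine ring of six atoms, one of them nitrogen, in which C1 and C8 link C6 to C7 and C1-C8 is a ring bond. In this ring C6 bears the methoxymethyl group, C8 bears the fluorinated tertiary carbon, and C1 and C7 each bear hydrogen. N2 and N3 leave as `N#N`, with a triple bond between them. The geometries come from B3LYP-D3(BJ)/def2-SVP; the barriers, electronic energies in the gas phase, count from the separated molecules. This step's barrier is 18.2 kcal/mol at M06-2X/def2-TZVP and 18.0 kcal/mol at ωB97M-V/def2-TZVP: it moves by -0.2 kcal/mol. In its class the 296 steps computed alike have a median move of -0.5 kcal/mol; eight of ten moves range from -1.0 kcal/mol to -0.1 kcal/mol: this step lies inside that span. The class's median move, -0.5 kcal/mol, is slight, and the allowance is what counts; on a next step computed alike the M06-2X/def2-TZVP barrier and the class's median together estimate the barrier that ωB97M-V/def2-TZVP would give, allowance 0.5 kcal/mol: eight of ten or more of the steps counted came within the allowance. The bare distance between this step's two barriers is 0.2 kcal/mol; the sum with the median, 17.7 kcal/mol, is 0.3 kcal/mol off, within the allowance; here the barrier at M06-2X/def2-TZVP taken as it is lies nearer than the sum. This step belongs to the 296 steps counted.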